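A: The bonds at stake stand in `C[C@H:4]1[O:3][CH:7]=[C:5]1Cl>>C/[CH:4]=[C:5](\Cl)[CH:7]=[O:3]`: O3-C4 breaks, O3-C7 rises to a double bond, C5-C4 rises to a double bond, and C7-C5 drops to a single bond.

B: Does a bond form between two atoms that start apart?

A: None does. Every pair of atoms on that list is already bonded in the reactant. One bond is lost, and the other three change their order.

B: Walk me round the ring as drawn.

A: `C[C@H:4]1[O:3][CH:7]=[C:5]1Cl` has a four-membered ring: C4, O3, C7, C5, and back to C4. C4 carries the methyl group and one hydrogen, C5 carries the chlorine, and C7 carries one hydrogen. The ring's double bond lies between C7 and C5.

B: And the product?

A: `C/[CH:4]=[C:5](\Cl)[CH:7]=[O:3]` is an open chain. The methyl group stands on C4, C4 is double-bonded to C5, C5 keeps the chlorine and is singly bonded to C7, and C7 with O3 makes an aldehyde end.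

B: Where does that leave the carbon-carbon double bond?

A: In the reactant it is C7-C5, and in the product it is C5-C4. O3 ends up double-bonded to C7, with its link to C4 gone.

B: What becomes of the stereocentre at C4?

A: In the reactant C4 bears four different groups: methyl, hydrogen, O3 and C5. In the product it is a doubly bonded carbon and the stereocentre is gone. The drawing of the product fixes the geometry at C5-C4 instead, with methyl and chlorine on the same side.

B: How high is the climb to open this ring?

A: Energies are electronic, at B3LYP-D3(BJ)/def2-SVP; the barrier is counted from the minimum at the reactant end of the path; each number in a solvent rests on single points at the gas-phase geometries and is set against the gas phase; 0.5 kcal/mol or less counts as about the same. The calculation gives the ring opening a barrier of 23.3 kcal/mol in the gas phase.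

B: Acetonitrile lowers the barrier by 1.3 kcal/mol in the conductor-like model and lowers it by 1.0 kcal/mol in SMD. Toluene lowers the barrier by 0.7 kcal/mol in the conductor-like model and lowers it by 0.5 kcal/mol in SMD: the second counts as about the same as in the gas phase.

A: Of the two solvents in the conductor-like model, acetonitrile gives the lower barrier, by 0.6 kcal/mol.

B: Charges are IAO charges.

A: The labelled atoms are O3, C4, C5 and C7, the ring atoms of the reactant as drawn, and at them O3-C4 breaks, O3-C7 rises to a double bond, C5-C4 rises to a double bond and C7-C5 drops to a single bond. The labelled atoms bear 0.14 e more charge, whatever its sign, at the transition state than at the reactant end of the path. In every 100 steps computed alike whose labelled atoms bear over 0.10 e more charge, signs aside, at the transition state, acetonitrile in the conductor-like model lowers the barrier in 64, raises it in 16 and leaves it about the same in 20: this step belongs to the 64 with the lower barrier; in SMD acetonitrile lowers this step's barrier.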